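What are the height of the barrier and the look of the transition state for the step `C[B:6](C)[C@H:4]1[CH:1]=[CH:8][CH:2]=[CH:9]1>>C[B:6](C)[C@@H:1]1[CH:4]=[CH:9][CH:2]=[CH:8]1`?

The forecaster could see the two structures, the bonds that change, the level, the medium and what was asked; it could see no number of the calculation. As drawn, from left to right, this step is a [1,5]-sigmatropic shift of a boryl group around a cyclopentadiene ring. The molecules on the two sides of this step are the same, though atoms have changed places: the step is degenerate.

The structures say this much. In the reactant, B6 carries two methyl groups and stands on C4, the saturated carbon of a five-membered ring. C1 is the ring carbon joined to C4 that receives the boron. C1 and C8 share a double bond, and so do C2 and C9. B6-C4 breaks and B6-C1 forms. C4-C9 rises to a double bond, and so does C8-C2. C1-C8 drops to a single bond, and so does C2-C9.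

The forecaster reasoned that both sides would have the same energy, and that this would force a symmetric, central transition state. B6 should then stand equally far from C1 and C4 and bridge the two carbons. The forecaster reasoned that the empty orbital on boron could accept electron density from the ring as the old bond loosens, and that this should stabilise the bridged structure. The forecaster judged that this help would keep the barrier down. It reasoned that each partial bond should be stretched beyond a normal boron-carbon single bond by the same amount.

Now the answer, beginning with the geometry. The path has a single stage, and its saddle point has a single imaginary frequency of 278i cm-1. The breaking bond starts from a B6-C4 distance of 1.61 Å at the reactant end of the path and stands at a B6-C4 distance of 1.79 Å at the transition state. The forecast of 1.90 Å for B6-C4 was 0.11 Å too long, which counts as a hit. The forming bond ends at a B6-C1 distance of 1.61 Å at the product end of the path, and the optimised saddle point has a B6-C1 distance of 1.79 Å at the transition state. The forecast of 1.90 Å for B6-C1 was 0.11 Å too long, which counts as a hit.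

Next comes the bonding at the saddle point. Bond orders are Wiberg bond orders in the IAO basis and charges are IAO charges, at B3LYP-D3(BJ)/def2-SVP. The two contacts to boron carry a bond order of 0.53 for B6-C1 at the transition state and a bond order of 0.53 for B6-C4. Around the ring, the saddle point has a bond order of 1.29 for C4-C9 and a bond order of 1.45 for C8-C2. Beside these stand a bond order of 1.29 for C1-C8 and a bond order of 1.45 for C2-C9. B6-C1 has made 54% of its change in bond order, and B6-C4 has made 46% of its change in bond order. The two forming and breaking bonds have made 50% of their change in bond order on average, and the structure has a synchronicity of 0.92 at the transition state. In the motion across the saddle point, of the stretching of the two forming and breaking bonds in the imaginary mode, B6-C1 makes up 50%, and of the stretching of the two forming and breaking bonds in the imaginary mode, B6-C4 makes up 50%. The blind forecast that the transition state would be central holds: this is a central transition state.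

The charges of the three reacting atoms can be set side by side. The boron atom has 0.34 e on B6 at the reactant end of the path and 0.29 e on B6 at the transition state. The carbon that gives up the boron has -0.24 e on C4 at the reactant end of the path and -0.19 e on C4 at the transition state. The carbon that receives it has -0.15 e on C1 at the reactant end of the path and -0.19 e on C1 at the transition state.

The energy remains. The level is ωB97M-V/def2-TZVP//B3LYP-D3(BJ)/def2-SVP in the gas phase and the energies are given in enthalpy, unless something else is named; a barrier is counted from the reactant at its lowest located minimum. The step has a reaction energy in enthalpy between the separate, relaxed molecules of the two sides at ωB97M-V/def2-TZVP//B3LYP-D3(BJ)/def2-SVP in the gas phase that comes to 0.0 kcal/mol. The calculation gives a 2.8 kcal/mol barrier in enthalpy above the reactant at its lowest located minimum at ωB97M-V/def2-TZVP//B3LYP-D3(BJ)/def2-SVP in the gas phase. The blind forecast of 10.0 kcal/mol for the barrier in enthalpy above the reactant at its lowest located minimum at ωB97M-V/def2-TZVP//B3LYP-D3(BJ)/def2-SVP in the gas phase was 7.2 kcal/mol too high.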